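The forecaster thought first of a hydrogen that changes its carbon within one molecule. The drawn reaction is `[H]/N=[CH:1]\[C:4](C)=[CH:5]\C>>C[CH2:5][C:4](C)=[C:1]=N`. In the reactant `[H]/N=[CH:1]\[C:4](C)=[CH:5]\C` the hydrogen H1 is bonded to C1, the carbon that bears the double bond to nitrogen. In the product `C[CH2:5][C:4](C)=[C:1]=N` it is bonded to C5. C1-H1 breaks and C5-H1 forms. C4 stands between the two carbons. As drawn, C4-C5 drops to a single bond and C4-C1 rises to a double bond.

What would the saddle point look like? The forecaster pictured a small ring made of the three carbons and the migrating hydrogen. It reasoned that such a ring would be costly to reach and that the orbital overlap in it would be poor. The forecaster argued that the in-plane position of H1 on C1 might soften the cost somewhat, but it expected the main penalty to remain.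

How high would the barrier be? The forecaster assumed that the product, a cumulated system deprived of the reactant's conjugation, would lie above the reactant. It reasoned that this difference would add to the barrier. The two methyl groups were expected to change the result only slightly. The expected barrier was therefore a very high one.

Where would the hydrogen sit? The forecaster reasoned that an energy-consuming step should have its transition state on the product side. It expected C1-H1 to be stretched more than C5-H1, and it guessed a late transition state.

Bond orders (Wiberg, IAO basis) and IAO charges are ours, at B3LYP-D3(BJ)/def2-SVP on the geometries of the RGD1 data set. The saddle point and the energies are that set's own: electronic energies at B3LYP-D3/TZVP in the gas phase, each side as the set optimised it. The set assigned the saddle point to this reaction with a trained classifier, and it reports no path followed from it at a DFT level.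

What does the geometry show? The reacting atoms form a ring of four atoms, and the optimised saddle point has C5-H1 at 1.51 Å at the transition state. For this forming bond, the forecast of 1.40 Å for C5-H1 was 0.11 Å too short, which counts as a hit.

And the bond that breaks? The same structure has C1-H1 at 1.40 Å. The forecast of 1.55 Å for C1-H1 was 0.15 Å too long, which counts as a hit.

How do the two distances stand to each other? C5-H1 at the transition state, 1.51 Å, is longer than C1-H1, 1.40 Å. The guess that C1-H1 would be stretched more than C5-H1 therefore does not hold.

How far has each bond come? The bond orders give a C5-H1 bond order of 0.43 at the transition state and a C1-H1 bond order of 0.46. In shares of the whole change, C5-H1 has made 46% of its change in bond order, and C1-H1 has made 51% of its change in bond order. C1-H1 and C5-H1 are about equally far along at the transition state. On average the two forming and breaking bonds stand at 48% of their change in bond order at the transition state.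

What of the carbon frame? The calculation finds a C4-C1 bond order of 1.51 and a C4-C5 bond order of 1.26.

Where, then, does the saddle point stand between the two sides? On that question, the blind forecast that the transition state would be late does not hold: the saddle point is central.

What separates the two sides in energy? The data set has an 8.5 kcal/mol reaction energy. The way back has a 69.9 kcal/mol reverse barrier above the product.

How high is the forward climb? It is a barrier above the reactant that comes to 78.5 kcal/mol. Concerning this height, the blind forecast of 78.0 kcal/mol for the barrier was 0.5 kcal/mol too low, which counts as a hit.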